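The step as drawn is `C/[CH:3]=[C:5](/N)N[C:2](=O)[OH:9]>>C[C@@H:3]([OH:9])[C@:5]1(N)N[C:2]1=O`. What changes in this step is this: a carbon-carbon bond forms, a carbon-oxygen bond forms, a carbon-oxygen bond breaks and a carbon-carbon double bond becomes a single bond; the class of this step holds steps that start from one molecule, taken from a public data set and computed anew, that share one pattern of such changes with it. The class takes in which changing bonds share an atom and leaves out all else in a structure; in size the members go up to 10 non-hydrogen atoms. The reactant is one open-chain molecule built around the carbon-carbon double bond between C3 and C5. C3 carries a methyl group and a hydrogen. C5 carries two nitrogens: a free amino group and a second nitrogen that links it to C2. C2 is the carbon of a carbamic acid group, bonded to that linking nitrogen, to a carbonyl oxygen and to the hydroxyl oxygen O9. The hydroxyl group changes its carbon: C2-O9 breaks and C3-O9 forms. In the same step C2-C5 forms, and C5-C3 drops to a single bond. At the saddle point the reacting atoms C2, C5, C3 and O9 form a ring of four atoms. New in the product is a three-membered ring of C5, C2 and the linking nitrogen. C2 now bears C5 in place of O9 and stands in the ring as its carbonyl carbon. C5 now bears C2, the amino group and C3. C3 now bears the hydroxyl group beside its methyl group and hydrogen. Barriers from the minimum at the reactant end of the path, in electronic energy, in the gas phase, on geometries optimised at B3LYP-D3(BJ)/def2-SVP. From B3LYP-D3(BJ)/def2-SVP to ωB97M-V/def2-TZVP this step's barrier goes from 97.2 kcal/mol to 95.2 kcal/mol: by -2.0 kcal/mol. Its class, 125 steps computed alike, has a median of +0.1 kcal/mol for that change, with eight of ten from -1.9 kcal/mol to +3.1 kcal/mol: this step lies under the lower end of that span. A small median move, +0.1 kcal/mol: the allowance is what to mind; what carries over to a next step computed alike is the barrier at B3LYP-D3(BJ)/def2-SVP plus the class's median, with an allowance of 3.0 kcal/mol, as an estimate of the barrier at ωB97M-V/def2-TZVP: of the steps counted, eight of ten or more bear that out. This step's own barriers, 97.2 kcal/mol at B3LYP-D3(BJ)/def2-SVP and 95.2 kcal/mol at ωB97M-V/def2-TZVP, differ by 2.0 kcal/mol; the class's median added gives a sum of 97.3 kcal/mol, 2.1 kcal/mol away: within the allowance; for this one step adding the median widens the miss; the allowance is the longer of the span's two sides from the median, so a step beyond the end nearer the median can still lie within the allowance. The 125 steps counted include this step.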